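Question: for the fragmentation `C[C:8]#[C:6][CH2:2][CH2:9][CH2:5]C>>C[CH:5]=[CH2:9].C[CH:8]=[C:6]=[CH2:2]`, how high is the barrier at each of three levels of theory on one set of optimised geometries?

Answer. At the saddle point the reacting atoms C8, C6, C2, C9, C5 and H5 form a ring of six atoms. The ring can be read off the chain of `C[C:8]#[C:6][CH2:2][CH2:9][CH2:5]C`. C8 and C6 are the two carbons of the triple bond, C2 and C9 are the two methylene groups that come next, and C5 is the carbon that carries H5. Around this ring every bond changes. C8-H5 forms and C5-H5 breaks, which moves the hydrogen from one end of the chain to the alkyne carbon. C9-C2 breaks, and with it the chain falls into two molecules. C5-C9 rises to a double bond and gives `C[CH:5]=[CH2:9]`. C2-C6 rises to a double bond while C6-C8 drops to a double bond, which leaves C6 as the middle carbon of the two cumulated double bonds in `C[CH:8]=[C:6]=[CH2:2]`.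

Two sigma bonds are given up and one is made, so the questions are plain. How high does the saddle point lie above the reactant minimum? What does each of the other two levels give for that height on the same structures? What does the reaction cost from end to end?

The convention comes before any energy: the level is B3LYP-D3(BJ)/def2-SVP in the gas phase and the energies are given in electronic energy, unless something else is named; a barrier is counted from the minimum at the reactant end of the path.

For the height of the saddle point, on the geometries optimised at B3LYP-D3(BJ)/def2-SVP, the saddle point's and those of the minima on both sides, the barrier in electronic energy above the minimum at the reactant end of the path in the gas phase comes to 56.0 kcal/mol at B3LYP-D3(BJ)/def2-SVP, 62.7 kcal/mol at M06-2X/def2-TZVP and 63.0 kcal/mol at ωB97M-V/def2-TZVP.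

Now the energies between the two ends of the path. The geometry's own level yields a 23.3 kcal/mol reaction energy in electronic energy between the minima at the two ends of the path at B3LYP-D3(BJ)/def2-SVP in the gas phase. The single points on the two end minima come next, with a 25.1 kcal/mol reaction energy in electronic energy between the minima at the two ends of the path at M06-2X/def2-TZVP//B3LYP-D3(BJ)/def2-SVP in the gas phase. The third level returns a 24.0 kcal/mol reaction energy in electronic energy between the minima at the two ends of the path at ωB97M-V/def2-TZVP//B3LYP-D3(BJ)/def2-SVP in the gas phase.

What remains are the shifts of the barrier against the level of the geometries, in the same order of levels. Set against B3LYP-D3(BJ)/def2-SVP, M06-2X/def2-TZVP//B3LYP-D3(BJ)/def2-SVP raises the barrier, counted from the minimum at the reactant end of the path, by 6.7 kcal/mol, both in electronic energy in the gas phase. Set against B3LYP-D3(BJ)/def2-SVP, ωB97M-V/def2-TZVP//B3LYP-D3(BJ)/def2-SVP raises the barrier, counted from the minimum at the reactant end of the path, by 7.0 kcal/mol, both in electronic energy in the gas phase.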